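Both paths start from the same two molecules, `Clc1ccc([N:8]=[N+:9]=[N-:2])cc1` and `CCC[C:4]#[C:5]C`. I read the first one. N8 is bonded to the chlorine-bearing benzene ring, N9 stands in the middle of the chain of three nitrogens, and N2 is its free end. Now the second. C4 carries the propyl chain, C5 carries the methyl group, and C4-C5 is drawn as the triple bond. Both paths use the same two ends of the azide and the same two carbons of the alkyne. On each path two bonds form, and each product has a five-membered ring of three nitrogens and two carbons. The benzene ring and the chlorine stay as drawn.

The fork is a question of pairing. I write path 2 down: `Clc1ccc([N:8]=[N+:9]=[N-:2])cc1.CCC[C:4]#[C:5]C>>CCC[c:4]1[n:8](-c2ccc(Cl)cc2)[n:9][n:2][c:5]1C`. N8-C4 forms and N2-C5 forms. In this product the nitrogen with the benzene ring stands next to the carbon with the propyl chain, and the carbon with the methyl group stands next to N2. Now path 1: `Clc1ccc([N:8]=[N+:9]=[N-:2])cc1.CCC[C:4]#[C:5]C>>CCC[c:4]1[n:2][n:9][n:8](-c2ccc(Cl)cc2)[c:5]1C`. N8-C5 forms and N2-C4 forms. Here the nitrogen with the benzene ring stands next to the carbon with the methyl group, and the carbon with the propyl chain stands next to N2. Same atoms, two different isomers.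

I have three open questions. What do the two transition states look like, side by side? How high is each barrier? Can one path be named over the other?

I start with the transition states, and I fix my terms: by bond order is meant the Wiberg bond order in the IAO basis, by charge the IAO charge, at B3LYP-D3(BJ)/def2-SVP. I go down path 2 and stop at its transition state. The two alkyne carbons are the atoms to read there. C4 is meeting N8, and C5 is meeting N2. The calculation has C4 with a charge of -0.01 e at the transition state of path 2 and C5 with a charge of -0.04 e. Now path 1, same stop. The partners swap: C5 is meeting N8, and C4 is meeting N2. Here I find C5 with a charge of -0.01 e at the transition state of path 1 and C4 with a charge of -0.05 e.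

How far along are the two paths at these points? The transition state is early in both paths. I set the two structures side by side. The two paths are about the same in the mean share of their change in bond order that the two forming bonds have made, the charge on N8, the charge on N2 and the synchronicity, all at the transition state.

Second question, the heights. Unless something else is named, barriers are counted from the separated molecules and given in electronic energy, in the gas phase, at ωB97M-V/def2-TZVP//B3LYP-D3(BJ)/def2-SVP. In the calculation, the barrier in electronic energy above the separated molecules at ωB97M-V/def2-TZVP//B3LYP-D3(BJ)/def2-SVP in the gas phase on path 2, 20.3 kcal/mol, and that on path 1, 20.7 kcal/mol, are about the same. I write the gap down on its own. The barrier in electronic energy above the separated molecules at ωB97M-V/def2-TZVP//B3LYP-D3(BJ)/def2-SVP in the gas phase of path 1 and that of path 2 lie 0.4 kcal/mol apart, which counts as about the same.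

Third question, the naming of a path. Path 2 and path 1 lie too close to name a winner.

I turn to the two products. The reaction energy in electronic energy between the separate, relaxed molecules of the two sides at ωB97M-V/def2-TZVP//B3LYP-D3(BJ)/def2-SVP in the gas phase on path 2, -70.2 kcal/mol, and that on path 1, -70.5 kcal/mol, are about the same. I close on the barriers again, where the barrier in electronic energy above the separated molecules at B3LYP-D3(BJ)/def2-SVP in the gas phase on path 2, 14.4 kcal/mol, and that on path 1, 14.9 kcal/mol, are about the same.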